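Come with me to the reactant end of the path, where no bond has started to change and you still have two separate molecules. The whole step, with its reacting atoms labelled, runs `O=[N+]([O-])c1ccc([C:2]#[N+:1][CH2-:9])cc1.FC(F)[C:7]#[CH:5]>>O=[N+]([O-])c1ccc([C:2]2=[N:1][CH2:9][CH:5]=[C:7]2C(F)F)cc1`. The step drawn here, read from left to right, is a 1,3-dipolar cycloaddition of a nitrile ylide to an alkyne.

What do you have on the left? The nitrile ylide `[CH2-:9][N+:1]#[C:2]c1ccc([N+](=O)[O-])cc1` has three reacting atoms in a row: C2, N1 and C9. C2 and N1 share a triple bond, and N1 carries a formal positive charge. C9 is a methylene end with a formal negative charge, joined to N1 by a single bond. C2 bears a benzene ring, and that ring carries a nitro group at the para position. The alkyne `[CH:5]#[C:7]C(F)F` brings two reacting atoms, C7 and C5, joined by a triple bond. C7 bears a difluoromethyl group, and C5 bears one hydrogen.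

Which bonds have to form? There are two: C2-C7 forms, and C9-C5 forms. Each end of the ylide ties to one end of the alkyne. Which end goes to which? C2, with its nitrophenyl group, ties to C7, with its difluoromethyl group. The methylene end C9 ties to C5, the carbon with the hydrogen.

Does any atom leave? No: the product `O=[N+]([O-])c1ccc([C:2]2=[N:1][CH2:9][CH:5]=[C:7]2C(F)F)cc1` holds every atom of both molecules. What becomes of the triple bonds? C2-N1 is drawn as a double bond in the product, and C7-C5 is drawn as a double bond as well. The formal charges on N1 and C9 are gone from the drawing.

Now walk round the new ring of the product: C2, N1, C9, C5, C7 and back to C2. That makes five atoms. The nitrophenyl group on C2 and the difluoromethyl group on C7 stand on neighbouring ring atoms. C5 keeps its one hydrogen. And C9, between N1 and C5, holds two hydrogens, as it did in the ylide. Between the two ends of the path, at the saddle point, the reacting atoms form a ring of five atoms.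

A bond's progress is the share made of its change in Wiberg bond order from end to end of the path; the energies, electronic, in the gas phase, at B3LYP-D3(BJ)/def2-SVP, count from the complex of the two partners. The barrier comes to 6.4 kcal/mol, the reaction energy to -91.2 kcal/mol. The saddle point has C2-C7 at 2.48 Å (bond order 0.18) and C9-C5 at 2.46 Å (bond order 0.21). 18%: so far, on the mean, the two forming bonds have come at the saddle point; over 207 steps of the class, computed alike, the median is 19%, and the middle eight tenths run from 16% to 20%: this step lies inside that span. Of these steps the half with a reaction energy of -86.8 kcal/mol or under has its saddle points at a median of 18%, the other half at 19%: within a point of each other: in this class the two halves do not part; this step is of the more downhill half. Beside two other classes computed alike, from the most downhill on, each with its median reaction energy and the median of how far the bonds have come at its saddle points: this step's own class, 207 steps: -86.8 kcal/mol, 19%; 507 steps of the kind a 1,3-dipolar cycloaddition of an azide to an alkene: -20.3 kcal/mol, 35%; 60 steps of the kind a loss of carbon dioxide from a 4-alkylidene beta-lactone to an allene: -3.3 kcal/mol, 61%. Within 3 points of the median of this step's class: there lie eight of ten or more of its steps, and so much a next step of the class has to allow for.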